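In `O=[C:4]1[CH2:5][C@:9](c2ccc(Br)cc2)(C(F)(F)F)[O:8]1>>O=[C:4]=[CH2:5].FC(F)(F)[C:9](c1ccc(Br)cc1)=[O:8]`, two bonds have to break, C5-C9 and O8-C4, and the drawing holds no bond that forms. The reactant `O=[C:4]1[CH2:5][C@:9](c2ccc(Br)cc2)(C(F)(F)F)[O:8]1` contains a four-membered ring. C9 carries a trifluoromethyl group and a bromophenyl group, and C4 is the carbonyl carbon of the lactone. Both bonds that break belong to this ring, which therefore comes apart into two molecules. C5-C4 rises to a double bond in the ketene `C=C=O`, and C9-O8 rises to a double bond in the carbonyl compound `O=C(c1ccc(Br)cc1)C(F)(F)F`. As drawn, from left to right, this step is a [2+2] cycloreversion of a beta-lactone to a ketene and a carbonyl compound.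

The saddle point and the minima on both sides were optimised at B3LYP-D3(BJ)/def2-SVP, and each further level in this discussion is a single point on those geometries. How high is the barrier at the level of the optimisation? What do ωB97M-V/def2-TZVP and ωB97X-D/def2-TZVP give on the same structures? And by how much does each of these two figures differ from the first? Which level is right stays an open matter here, and the discussion concerns this one saddle point alone.

What follows is electronic energy at B3LYP-D3(BJ)/def2-SVP in the gas phase wherever nothing else is named, with each barrier counted from the reactant at its lowest located minimum. For the ring opening of this lactone, the calculation finds a 52.6 kcal/mol barrier in electronic energy above the reactant at its lowest located minimum at B3LYP-D3(BJ)/def2-SVP in the gas phase. A single point on the same structures gives a 58.8 kcal/mol barrier in electronic energy above the reactant at its lowest located minimum at ωB97M-V/def2-TZVP//B3LYP-D3(BJ)/def2-SVP in the gas phase. The remaining level gives a 60.0 kcal/mol barrier in electronic energy above the reactant at its lowest located minimum at ωB97X-D/def2-TZVP//B3LYP-D3(BJ)/def2-SVP in the gas phase.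

Now the two sides of the step as separate molecules, with the ketene and the carbonyl compound each relaxed on its own. For the step as a whole, the optimisation's level returns a 30.4 kcal/mol reaction energy in electronic energy between the separate, relaxed molecules of the two sides at B3LYP-D3(BJ)/def2-SVP in the gas phase. Next stands a 31.8 kcal/mol reaction energy in electronic energy between the separate, relaxed molecules of the two sides at ωB97M-V/def2-TZVP//B3LYP-D3(BJ)/def2-SVP in the gas phase. The last entry is a 30.3 kcal/mol reaction energy in electronic energy between the separate, relaxed molecules of the two sides at ωB97X-D/def2-TZVP//B3LYP-D3(BJ)/def2-SVP in the gas phase.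

The barriers of the two single-point levels can now be set against the barrier of the optimisation, with the levels taken in the same order as before. For the first of the pair, going from B3LYP-D3(BJ)/def2-SVP to ωB97M-V/def2-TZVP//B3LYP-D3(BJ)/def2-SVP, in electronic energy in the gas phase, raises the barrier, counted from the reactant at its lowest located minimum, by 6.2 kcal/mol. For the second, going from B3LYP-D3(BJ)/def2-SVP to ωB97X-D/def2-TZVP//B3LYP-D3(BJ)/def2-SVP, in electronic energy in the gas phase, raises the barrier, counted from the reactant at its lowest located minimum, by 7.4 kcal/mol.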